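Read the groups off the drawing, `C/[N:5]=[C:3](\C)[O:9][C:6](=O)C1CCC1>>C[N:5]([C:3](C)=[O:9])[C:6](=O)C1CCC1`: a methyl group sits on N5, another methyl group on C3, and a cyclobutane ring on C6. As drawn, from left to right, this step is a Mumm rearrangement. The left-hand molecule, `C/[N:5]=[C:3](\C)[O:9][C:6](=O)C1CCC1`, is an isoimide. Its N5 and C3 share a double bond, and O9 links C3 to the carbonyl carbon C6, so the chain N5, C3, O9 carries the acyl group at its oxygen end. The right-hand molecule, `C[C:3](=[O:9])[N:5](C)[C:6](=O)C1CCC1`, is an imide, with one nitrogen, N5, bonded to both carbonyl carbons, C3 and C6. The acyl group on C6 now hangs on the nitrogen end of the same chain. Neither side carries a formal charge, and each side is a single neutral molecule of the same formula. On the product side the new bond is N5-C6, a single bond between the nitrogen and the acyl carbon. Gone from the reactant side is O9-C6, the single bond between that acyl carbon and the bridging oxygen. Two further bonds change in the drawing: C3-O9 rises to a double bond, and C3-N5 drops to a single bond. O9, a bridging oxygen on the left, ends as the carbonyl oxygen of the acetyl group on the right, whose carbon is C3. The level is B3LYP-D3(BJ)/def2-SVP in the gas phase, for geometries and harmonic frequencies too; throughout this class one molecule becomes another; both reaction energies are differences between the reactant and the product, each at its lowest located minimum, product side less reactant side; each species counts as an ideal gas at 1 atm, 298.15 K. For this step the calculation gives a reaction energy of -19.5 kcal/mol in electronic energy and of -17.2 kcal/mol in free energy: its correction is +2.3 kcal/mol. The entropy term alone comes to +1.5 kcal/mol: as many molecules leave as entered, and what changes is mostly vibration; the remaining +0.8 kcal/mol of the correction comes from zero-point energy and thermal enthalpy. For the 14,077 computed steps of whatever class in which one molecule becomes another, the largest with 26 non-hydrogen atoms, the corrections have their median at 0.0 kcal/mol; -1.7 kcal/mol to +2.8 kcal/mol holds four in five; without a class to go by, the estimate is the electronic reaction energy itself, give or take 2.8 kcal/mol. Within the class, over 147 counted steps, the correction has its median at +1.7 kcal/mol; +1.0 kcal/mol to +2.3 kcal/mol holds four of five; the step told here stands at the upper end of that range. On a further step of the class the estimate of the reaction energy in free energy is its electronic reaction energy plus 1.7 kcal/mol, give or take 0.7 kcal/mol, as far as that range reaches from the median; what the margin covers is the correction's spread, not the error of a reaction energy. Worked on this step, the rule by the count of molecules keeps -19.5 kcal/mol; computed: -17.2 kcal/mol; 2.3 kcal/mol apart, inside the count's margin of 2.8 kcal/mol. The class's rule yields -19.5 kcal/mol plus 1.7 kcal/mol, that is -17.8 kcal/mol, and leaves 0.6 kcal/mol to the computed -17.2 kcal/mol: inside the class's margin of 0.7 kcal/mol; on this step the class's rule is the closer of the two.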